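Start with the groups on the reacting atoms. In `[CH2:8]=[C:4](F)[CH:3]=[O:1]`, C4 bears a fluorine and is double-bonded to the methylene end C8; its other neighbour is the aldehyde carbon C3, double-bonded to O1. In `[CH2:6]=[C:2](C)OCC`, C2 bears an ethoxy group and a methyl group and is double-bonded to the methylene end C6.

The reaction as drawn is `F[C:4](=[CH2:8])[CH:3]=[O:1].CCO[C:2](C)=[CH2:6]>>CCO[C@@:2]1(C)[O:1][CH:3]=[C:4](F)[CH2:8][CH2:6]1`.

As drawn, from left to right, this step is a hetero-Diels-Alder reaction of a heterodiene with an alkene.

C8-C6 and O1-C2 are the two bonds that form. C4-C3 rises to a double bond, and C8-C4, C3-O1 and C6-C2 each drop to a single bond. The calculated transition state is endo, and its reacting atoms form a ring of six. Endo and exo go by the alkene's methyl group here, and not by its ether group.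

How high does that saddle point stand above the two molecules? And does the height remain one number when the kind of energy, the level or the medium changes? Take the height itself to begin with. Unless the sentence names something else, read every energy as electronic energy at ωB97M-V/def2-TZVP on geometries from B3LYP-D3(BJ)/def2-SVP in the gas phase and every barrier as measured from the separated molecules. The calculation finds a barrier that comes to 21.6 kcal/mol above the separated molecules, in electronic energy at ωB97M-V/def2-TZVP//B3LYP-D3(BJ)/def2-SVP in the gas phase.

What happens when the energy is no longer the bare electronic one? Zero-point energy brings a barrier that comes to 23.1 kcal/mol above the separated molecules, in electronic energy with zero-point energy at ωB97M-V/def2-TZVP//B3LYP-D3(BJ)/def2-SVP in the gas phase.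

The enthalpy of activation is the enthalpy of the transition state minus the enthalpy of the separated reactants, at constant pressure and a given temperature. For this step it appears as a barrier that comes to 22.5 kcal/mol above the separated molecules, in enthalpy at ωB97M-V/def2-TZVP//B3LYP-D3(BJ)/def2-SVP in the gas phase.

Free energy is the next kind, and here the step shows a barrier that comes to 36.0 kcal/mol above the separated molecules, in free energy (harmonic, 1 atm) at ωB97M-V/def2-TZVP//B3LYP-D3(BJ)/def2-SVP in the gas phase. The treatment of the low modes comes next, with a barrier that comes to 36.7 kcal/mol above the separated molecules, in free energy (low modes after Grimme, 1 atm) at ωB97M-V/def2-TZVP//B3LYP-D3(BJ)/def2-SVP in the gas phase. A change of standard state yields a barrier that comes to 34.2 kcal/mol above the separated molecules, in free energy (harmonic, 1 M) at ωB97M-V/def2-TZVP//B3LYP-D3(BJ)/def2-SVP in the gas phase. The same change with the other treatment of the low modes yields a barrier that comes to 34.8 kcal/mol above the separated molecules, in free energy (low modes after Grimme, 1 M) at ωB97M-V/def2-TZVP//B3LYP-D3(BJ)/def2-SVP in the gas phase.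

What does the level of theory do when the structures stay as they are? Keeping the structures of the saddle point and of the minima on both sides as B3LYP-D3(BJ)/def2-SVP gave them, the barrier in electronic energy above the separated molecules in the gas phase is 12.4 kcal/mol at B3LYP-D3(BJ)/def2-SVP, 20.3 kcal/mol at M06-2X/def2-TZVP, 17.6 kcal/mol at ωB97X-D/6-311+G(d,p) and 21.6 kcal/mol at ωB97M-V/def2-TZVP. Against the geometry's own level, going from B3LYP-D3(BJ)/def2-SVP to M06-2X/def2-TZVP//B3LYP-D3(BJ)/def2-SVP, in electronic energy in the gas phase, raises the barrier, counted from the separated molecules, by 7.9 kcal/mol. For the remaining functional, going from B3LYP-D3(BJ)/def2-SVP to ωB97X-D/6-311+G(d,p)//B3LYP-D3(BJ)/def2-SVP, in electronic energy in the gas phase, raises the barrier, counted from the separated molecules, by 5.2 kcal/mol.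

What does a continuum medium do? Two solvents enter, each through two models. In the calculation, going from the gas phase to a conductor-like polarizable continuum model of acetonitrile at B3LYP-D3(BJ)/def2-SVP, in electronic energy, lowers the barrier, counted from the separated molecules, by 1.8 kcal/mol. Likewise, going from the gas phase to the SMD (solvation model based on density) continuum model of acetonitrile at B3LYP-D3(BJ)/def2-SVP, in electronic energy, lowers the barrier, counted from the separated molecules, by 2.2 kcal/mol. For the other solvent, going from the gas phase to a conductor-like polarizable continuum model of toluene at B3LYP-D3(BJ)/def2-SVP, in electronic energy, moves the barrier, counted from the separated molecules, by 0.8 kcal/mol: the two values count as about the same. Its second model completes the set: going from the gas phase to the SMD (solvation model based on density) continuum model of toluene at B3LYP-D3(BJ)/def2-SVP, in electronic energy, moves the barrier, counted from the separated molecules, by 1.0 kcal/mol: the two values count as about the same.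

Where does the step lead, once the ring of `CCO[C@]1(C)CCC(F)=CO1` has closed? The ring closure has a -29.5 kcal/mol reaction energy between the minima at the two ends of the path, in electronic energy at B3LYP-D3(BJ)/def2-SVP in the gas phase. The step ends on a -32.4 kcal/mol reaction energy between the minima at the two ends of the path, in electronic energy at ωB97M-V/def2-TZVP//B3LYP-D3(BJ)/def2-SVP in the gas phase.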